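Let us put the step on the board and read it slowly: `C[C:1](=[O:8])[CH:3]=[C:5]=[O:6].C1CC([CH:7]=[O:10])C1>>C[C:1]1=[CH:3][C:5](=[O:6])[O:10][C@H:7](C2CCC2)[O:8]1`.

The forecaster pictured the four atoms from O8 through C1 and C3 to C5 as one unit, and it pictured C7 and O10 as the two-atom unit that would add across its ends. The step drawn here, read from left to right, is a [4+2] cycloaddition of an alpha-oxoketene with a carbonyl compound to a 1,3-dioxin-4-one. Partner A is `C[C:1](=[O:8])[CH:3]=[C:5]=[O:6]`, which bears C1, C3, C5, O6 and O8, and partner B is `[O:10]=[CH:7]C1CCC1`, which bears C7 and O10.

What can we read off the drawing? Two bonds form, O8-C7 and C5-O10. The product carries a six-membered ring with two oxygens in it. C1-C3 rises to a double bond. O8-C1, C3-C5 and C7-O10 each drop to a single bond. O6 stays on C5 as a carbonyl oxygen, and C7 is the ring carbon between the two ring oxygens, with the cyclobutane ring as its substituent.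

Now let us follow the forecaster from these structures toward a transition state. The forecaster reasoned that C5 should be strongly electrophilic, and it argued that an in-plane empty orbital there could take a lone pair from O10 without twisting the ketene. It reasoned that this attack should be the main event of the step, and the forecaster pictured C5-O10 as a short contact at the transition state. The forecaster judged C7 to be a weak electrophile behind its plain alkyl cyclobutyl group, and it expected O8-C7 to stay a long contact at that point.

The forecaster reasoned that the electronic cost of the lone-pair attack should be small. It expected the main penalty to come from the entropy of bringing the partners into a rigid ring arrangement, with some distortion of the ketene on top. It guessed its barrier from that balance. The forecaster concluded that the transition state should be early, since the second bond would be barely begun and the ring should still be open.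

Let us now leave the drawing and put our questions to the calculation, one at a time. Energies are given in free energy (harmonic, 1 atm) at ωB97X-D/def2-TZVP//B3LYP-D3(BJ)/def2-SVP in the gas phase, unless something else is named, and a barrier is counted from the complex of the two partners. We begin with the saddle point itself, and the optimised structure has a single imaginary frequency of 104i cm-1. Crossing it costs a barrier of 11.0 kcal/mol in free energy (harmonic, 1 atm) above the complex of the two partners at ωB97X-D/def2-TZVP//B3LYP-D3(BJ)/def2-SVP in the gas phase. The blind forecast of 20.0 kcal/mol for the barrier in free energy (harmonic, 1 atm) above the complex of the two partners at ωB97X-D/def2-TZVP//B3LYP-D3(BJ)/def2-SVP in the gas phase was 9.0 kcal/mol too high. The step as a whole comes with a reaction energy in free energy (harmonic, 1 atm) between the minima at the two ends of the path at ωB97X-D/def2-TZVP//B3LYP-D3(BJ)/def2-SVP in the gas phase that comes to -17.5 kcal/mol.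

What does distortion cost each partner? The electronic distortion energy of partner A at B3LYP-D3(BJ)/def2-SVP in the gas phase, 10.6 kcal/mol, is larger than that of partner B, 1.0 kcal/mol. Against that stands an electronic interaction energy of -15.3 kcal/mol between the two distorted partners at the transition state at B3LYP-D3(BJ)/def2-SVP in the gas phase. Now the frontier orbitals: the gap from the HOMO of partner B to the LUMO of partner A at B3LYP-D3(BJ)/def2-SVP, 5.2 eV, is smaller than the gap from the HOMO of partner A to the LUMO of partner B at B3LYP-D3(BJ)/def2-SVP, 6.2 eV.

The two forming bonds come next, and we take them one at a time. The computed saddle point has a C5-O10 distance of 2.14 Å at the transition state. The forecast of 1.75 Å for C5-O10 was 0.39 Å too short. Across the ring from it we find an O8-C7 distance of 2.31 Å. The forecast of 2.45 Å for O8-C7 was 0.14 Å too long, which counts as a hit. The closed product carries a C5-O10 distance of 1.38 Å at the product end of the path and an O8-C7 distance of 1.43 Å. In the imaginary mode itself, of the stretching of the two forming bonds in the imaginary mode, C5-O10 makes up 73%.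

We want bond orders and charges now, and the charges are IAO charges and the bond orders are of Wiberg's kind, in the IAO basis, at B3LYP-D3(BJ)/def2-SVP. How much charge has moved between the partners? Partner B has given up 0.07 e of charge at the transition state, and partner A has taken up 0.07 e of charge at the transition state. Among the bonds already present in the partners we read an O8-C1 bond order of 1.69 at the transition state, a C7-O10 bond order of 1.75 and a C3-C5 bond order of 1.50.

How far have the new bonds come? O8-C7 has made 10% of its change in bond order, and C5-O10 has made 18% of its change in bond order. The two forming bonds have made 14% of their change in bond order on average. The blind forecast that the transition state would be early holds: the transition state is early.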